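What sits on and next to the reacting atoms can be read off the reaction as drawn: `O=c1o[cH:1][cH:3][cH:2][c:4]1C(F)(F)F.c1csc([C:8]#[CH:9])c1>>O=C1O[C@H:1]2[CH:3]=[CH:2][C@:4]1(C(F)(F)F)[C:8](c1cccs1)=[CH:9]2`.

Which molecules are these? The first, `O=c1occcc1C(F)(F)F`, is a six-membered lactone ring built from a ring oxygen, a carbonyl carbon and four labelled carbons. The second, `C#Cc1cccs1`, is a terminal alkyne carried on a five-membered thiophene ring.

What does each reacting carbon bear? C1 carries one hydrogen and is bonded to the ring oxygen. C4 carries the trifluoromethyl group and is bonded to the carbonyl carbon. C3 and C2 stand between these two atoms and carry one hydrogen each. On the alkyne, C8 carries the thiophene ring, attached through the ring carbon next to sulfur, and C9 carries one hydrogen. Neither C4 nor C8 carries a hydrogen on either side of the reaction, while C1 and C9 each carry one.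

The step drawn here, read from left to right, is a Diels-Alder reaction of a 2-pyrone with an alkyne.

Which bonds form? Two bonds form. C4-C8 joins the carbon bearing the trifluoromethyl group to the carbon bearing the thiophene ring. C1-C9 joins the carbon next to the ring oxygen to the terminal alkyne carbon.

What happens to the bonds already present? None of them breaks in this step, and four change order. Written with alternating bonds, the lactone ring has double bonds at C3-C1 and at C4-C2. Each of these drops to a single bond, and C2-C3 rises to a double bond. C8-C9, a triple bond in the alkyne, becomes a double bond.

What structure results? In `O=C1O[C@H:1]2[CH:3]=[CH:2][C@:4]1(C(F)(F)F)[C:8](c1cccs1)=[CH:9]2`, C1 is bonded to its hydrogen, the ring oxygen, C3 and C9. C4 is bonded to the trifluoromethyl group, the carbonyl carbon, C2 and C8. Three bridges of two atoms each link C1 and C4: C3 and C2, joined by a double bond; C9 and C8, joined by a double bond; and the ring oxygen with the carbonyl carbon. The thiophene ring remains on C8, and the trifluoromethyl group remains on C4.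

How far a bond has come means the share that it has made of its change in Wiberg bond order between the path's two ends; energies are electronic, at B3LYP-D3(BJ)/def2-SVP, in the gas phase, counted from the complex of the two partners. 21.0 kcal/mol is the barrier, -27.8 kcal/mol the reaction energy. The saddle point in numbers: C4-C8 3.10 Å (bond order 0.10) and C1-C9 1.88 Å (bond order 0.53).

There the two forming bonds have come 32% of their way on the mean; in its class, 157 steps computed alike, the median is 33% and eight of ten lie between 31% and 35%: this step lies at the lower edge of that span, within a point of its end. These steps split at their median reaction energy, -31.9 kcal/mol: the more downhill half has its saddle points at a median of 32%, the other half at 34%: in this class the bonds have come less far at the saddle points of the more downhill steps; this step is of the less downhill half. Beside two other classes computed alike, from the most downhill on, each with its median reaction energy and the median of how far the bonds have come at its saddle points: 47 steps of the kind a 1,3-dipolar cycloaddition of a nitrile imine to a nitrile: -78.0 kcal/mol, 17%; this step's own class, 157 steps: -31.9 kcal/mol, 33%; 76 steps of the kind a 1,3-dipolar cycloaddition of nitrous oxide to an alkene: +0.9 kcal/mol, 42%. A next step of this step's class has 2 points to allow for around the class's median: eight of ten or more of its steps keep within that; less far the more downhill that next step is. With the geometries unchanged, a better level, ωB97M-V/def2-TZVP, gives this step a barrier of 28.8 kcal/mol. At ωB97M-V/def2-TZVP the median reaction energy for the 1,3-dipolar cycloaddition of nitrous oxide to an alkene would be about -5 kcal/mol in place of +0.9 kcal/mol, so over half of the steps counted for it are downhill, not uphill.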